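In `CC(C)O[c:4]1nc[cH:3][n:7][n:6]1.FC(F)C[C:8]#[CH:2]>>CC(C)O[c:4]1nc[cH:3][c:8](CC(F)F)[cH:2]1.[N:7]#[N:6]`, an isopropoxy group sits on C4 of the triazine ring and a hydrogen on C3, while a difluoroethyl group sits on C8 of the alkyne and a hydrogen on C2. The step drawn here, read from left to right, is a Diels-Alder reaction of a triazine or pyridazine with an alkyne in which dinitrogen leaves in the same kinetic step. From the saddle point the path followed at this level leads down to the aromatic ring and dinitrogen and passes the bicyclic adduct's geometry without stopping at a minimum. The triazine `CC(C)O[c:4]1nc[cH:3][n:7][n:6]1` is a six-membered ring of three carbon and three nitrogen atoms. In that ring C4 and C3 stand para to each other, and the neighbouring atoms N6 and N7 lie between them on one side. The alkyne `[CH:2]#[C:8]CC(F)F` is a chain of four carbon atoms whose triple bond, C2-C8, stands at one end. The product side holds the pyridine `CC(C)O[c:4]1[cH:2][c:8](CC(F)F)[cH:3]cn1` and dinitrogen `[N:7]#[N:6]`. Two bonds form, C4-C2 and C3-C8, and each joins an alkyne carbon to one of the two para carbons of the triazine. The substituted alkyne carbon C8 bonds to C3, and the hydrogen-bearing C2 bonds to C4, the carbon with the isopropoxy group. Two bonds break, C4-N6 and N7-C3, and these cut N6 and N7 out of the ring. C2 and C8 take their place. N6-N7 is the triple bond of dinitrogen, and C2-C8 is a ring bond of the pyridine as drawn. The pyridine has a six-membered ring with one nitrogen atom. On that ring the isopropoxy group stands ortho to the nitrogen and the difluoroethyl group para to it. A reaction energy here is the product side's energy less the reactant side's, taken between the separate, relaxed molecules of the two sides; geometries, harmonic frequencies and energies are all computed at B3LYP-D3(BJ)/def2-SVP in the gas phase; throughout this class two molecules become two others. In electronic energy the reaction energy is -99.0 kcal/mol, with zero-point energy -98.1 kcal/mol: this step's correction comes to +0.9 kcal/mol. The correction is a change in zero-point energy, the energy that every vibration keeps even at absolute zero: the product side's less the reactant side's. Over all 2,071 computed steps in which two molecules become two others, whatever their class, none larger than 23 non-hydrogen atoms, the median of the corrections is +1.2 kcal/mol and four in five fall between -0.2 kcal/mol and +1.8 kcal/mol; without a class to go by, the estimate is the electronic reaction energy plus 1.2 kcal/mol, give or take 1.4 kcal/mol. A step run backwards has the opposite correction, though, so that estimate holds only for steps like those counted. In this class by itself 156 steps are counted: a median correction of +1.0 kcal/mol, with four in five from +0.6 kcal/mol to +1.4 kcal/mol; the step told here stands inside that range. For a further step of the class: add 1.0 kcal/mol to its electronic reaction energy to obtain the one with zero-point energy; margin 0.4 kcal/mol, as far as that range reaches from the median; neither margin says how accurate a reaction energy is at this level: each measures the spread of the correction. Worked on this step, the rule by the count of molecules gives -97.8 kcal/mol; computed: -98.1 kcal/mol; 0.3 kcal/mol apart, inside the count's margin of 1.4 kcal/mol. With the class known, -99.0 kcal/mol plus 1.0 kcal/mol comes to -98.0 kcal/mol, which leaves 0.1 kcal/mol to the computed -98.1 kcal/mol, inside the class's margin of 0.4 kcal/mol; here the class's rule comes nearer.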